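`C[CH:2](C)[CH:4]=[C:3]=O`

The bonds to be made and broken run between C2, C3, C4 and H2 in this reaction: `C[CH:2](C)[CH:4]=[C:3]=O>>C[C:2]1(C)[C:3](=O)[CH2:4]1`. The class of this step gathers steps that start from one molecule, drawn from a public data set and recomputed alike, in each of which, as here, a carbon-carbon bond forms, a carbon-hydrogen bond forms, a carbon-hydrogen bond breaks and a carbon-carbon double bond becomes a single bond. The class takes in which changing bonds share an atom and leaves out all else in a structure; in size the members go up to 9 non-hydrogen atoms. The starting molecule is an isopropyl ketene. C3 carries the oxygen through a double bond and is double-bonded in turn to C4. C4 holds one hydrogen and the isopropyl group, which is attached through C2. C2 is the branch carbon of that group: it bears two methyl groups and H2, and it has no bond to C3 in the reactant. Two bonds have to form and one has to break. C2-H2 breaks, and H2 ends up on C4, where C4-H2 forms. C2-C3 forms, joining the branch carbon to the ketene carbon, and C4-C3 drops to a single bond. At the saddle point the reacting atoms form a ring of four atoms. The product is a cyclopropanone, and its new three-membered ring is made of C2, C3 and C4. C2 now bears two methyl groups and no hydrogen, C3 is the carbonyl carbon of the ring, and C4 is a methylene carbon with two hydrogens. Barriers from the minimum at the reactant end of the path, in electronic energy, in the gas phase, on geometries optimised at B3LYP-D3(BJ)/def2-SVP. -1.5 kcal/mol: by so much this step's barrier moves from M06-2X/def2-TZVP, 72.0 kcal/mol, to ωB97M-V/def2-TZVP, 70.5 kcal/mol. Of its class 53 steps are computed alike: for them that move has a median of -0.5 kcal/mol, and eight of ten lie between -2.0 kcal/mol and +0.8 kcal/mol: this step lies inside that span. From M06-2X/def2-TZVP to ωB97M-V/def2-TZVP the class hardly moves in the median, by -0.5 kcal/mol; a next step of this class computed alike is best given the allowance: 1.5 kcal/mol around its barrier at M06-2X/def2-TZVP with the median added, which held for eight of ten or more of the counted steps. Left as it stands, this step's 72.0 kcal/mol at M06-2X/def2-TZVP lies 1.5 kcal/mol from its barrier at ωB97M-V/def2-TZVP; the sum with the median, 71.5 kcal/mol, is 1.0 kcal/mol off, within the allowance. This step belongs to the 53 steps counted.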